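Student: My notes quote several different barriers for this one cycloaddition; what does "the barrier" mean here?

Tutor: Let us look at the step before any number. In `Br[C:9]#[N+:1][O-:7]` the carbon C9 carries a bromine and is joined to N1, which bears the formal positive charge, while O7 bears the negative one. In `COC[C:3](C(=O)OC)=[CH2:2]` C2 is an unsubstituted methylene end, and C3 carries both a methyl ester group and a methoxymethyl group. To reach `COC[C@@:3]1(C(=O)OC)[O:7][N:1]=[C:9](Br)[CH2:2]1`, C9-C2 forms and O7-C3 forms, the triple bond C9-N1 drops to a double bond, and C2-C3 drops to a single bond. At the saddle point the reacting atoms form a ring of five. How high does that saddle point lie, and how does the answer depend on what is counted?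

A convention has to come before any energy: the level is ωB97M-V/def2-TZVP//B3LYP-D3(BJ)/def2-SVP in the gas phase and the energies are given in electronic energy, unless something else is named; a barrier is counted from the separated molecules. On that footing the calculation finds a barrier in electronic energy above the separated molecules at ωB97M-V/def2-TZVP//B3LYP-D3(BJ)/def2-SVP in the gas phase that comes to 8.3 kcal/mol.

Now we go through the kinds of energy in turn. With the vibrational ground level included, we get a barrier in electronic energy with zero-point energy above the separated molecules at ωB97M-V/def2-TZVP//B3LYP-D3(BJ)/def2-SVP in the gas phase that comes to 9.1 kcal/mol. The thermal terms then lead to a barrier in enthalpy above the separated molecules at ωB97M-V/def2-TZVP//B3LYP-D3(BJ)/def2-SVP in the gas phase that comes to 8.4 kcal/mol. Then comes the free energy: going from electronic energy to free energy (harmonic, 1 atm) at B3LYP-D3(BJ)/def2-SVP in the gas phase raises the barrier, counted from the separated molecules, by 12.9 kcal/mol. Quoted directly, this is a barrier in free energy (harmonic, 1 atm) above the separated molecules at ωB97M-V/def2-TZVP//B3LYP-D3(BJ)/def2-SVP in the gas phase that comes to 21.2 kcal/mol. The standard state of a free energy for dissolved species is a fixed reference concentration of each species, taken in place of the reference pressure used for a gas. Switching to it yields a barrier in free energy (harmonic, 1 M) above the separated molecules at ωB97M-V/def2-TZVP//B3LYP-D3(BJ)/def2-SVP in the gas phase that comes to 19.3 kcal/mol.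

What do other levels say for the same geometries? Side by side, with the saddle point and the minima on both sides kept as optimised at B3LYP-D3(BJ)/def2-SVP, the barrier in electronic energy above the separated molecules in the gas phase comes to 3.4 kcal/mol at B3LYP-D3(BJ)/def2-SVP, 5.8 kcal/mol at B3LYP-D3(BJ)/def2-TZVP, 11.5 kcal/mol at M06-2X/def2-TZVP, 6.5 kcal/mol at PBE0-D3(BJ)/def2-TZVP and 8.3 kcal/mol at ωB97M-V/def2-TZVP. Against the geometry's own level, going from B3LYP-D3(BJ)/def2-SVP to B3LYP-D3(BJ)/def2-TZVP//B3LYP-D3(BJ)/def2-SVP, in electronic energy in the gas phase, raises the barrier, counted from the separated molecules, by 2.3 kcal/mol. Likewise, going from B3LYP-D3(BJ)/def2-SVP to PBE0-D3(BJ)/def2-TZVP//B3LYP-D3(BJ)/def2-SVP, in electronic energy in the gas phase, raises the barrier, counted from the separated molecules, by 3.0 kcal/mol, and going from B3LYP-D3(BJ)/def2-SVP to M06-2X/def2-TZVP//B3LYP-D3(BJ)/def2-SVP, in electronic energy in the gas phase, raises the barrier, counted from the separated molecules, by 8.0 kcal/mol.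

One choice within the free energy remains, the treatment of the low modes, and with it the computed value is a barrier in free energy (low modes after Grimme, 1 atm) above the separated molecules at ωB97M-V/def2-TZVP//B3LYP-D3(BJ)/def2-SVP in the gas phase that comes to 21.6 kcal/mol.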